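`C[B:6](C)[C@H:9]1[CH:7]=[CH:8][CH:1]=[C:2]1Br>>C[B:6](C)[C@@H:7]1[CH:9]=[C:2](Br)[CH:1]=[CH:8]1`

`CC[C:2]1=[CH:1][CH:8]=[CH:7][C@@H:9]1[B:6](C)C>>CC[C:2]1=[CH:9][C@@H:7]([B:6](C)C)[CH:8]=[CH:1]1`

The two reactions drawn here belong to one class: read from left to right, each is a [1,5]-sigmatropic shift of a boryl group around a cyclopentadiene ring.

The bromo member and the ethyl member share one framework: a cyclopentadiene ring of five carbons with a dimethylboryl group on its single saturated carbon. In each reactant that carbon is C9, which also bears one hydrogen and has C7 and C2 as its ring neighbours. The two ring double bonds are C7-C8 and C1-C2. The boron atom is B6, and the bond changes are the same in both members. B6-C9 breaks and B6-C7 forms. In the ring, C9-C2 rises to a double bond and C8-C1 rises to a double bond, while C7-C8 drops to a single bond and C1-C2 drops to a single bond. The one group that is changed stands on C2: a bromine atom in the bromo member, an ethyl group in the ethyl member. C2 is bonded directly to C9, the atom that loses boron, and lies two ring bonds from C7, the atom that receives it. Each product is a cyclopentadiene with the dimethylboryl group and one hydrogen on the saturated carbon C7, and with the bromine atom or the ethyl group still on C2.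

The barriers are told in electronic energy, in the gas phase; the geometries come from B3LYP-D3(BJ)/def2-SVP for both levels; both members' barriers are counted from the reactant at its lowest located minimum; a gap is called only where it is larger than 1.0 kcal/mol.

At B3LYP-D3(BJ)/def2-SVP one finds a barrier of 4.7 kcal/mol for the bromo member and of 3.6 kcal/mol for the ethyl member; the ethyl member's is the lower by 1.1 kcal/mol.

At B3LYP-D3(BJ)/def2-TZVP the barrier is 5.6 kcal/mol for the bromo member and 4.3 kcal/mol for the ethyl member: the ethyl member has the lower one, by 1.3 kcal/mol.

Between B3LYP-D3(BJ)/def2-SVP and B3LYP-D3(BJ)/def2-TZVP the two barriers move by +0.9 kcal/mol (the bromo member) and +0.7 kcal/mol (the ethyl member); the gap between the two, counted as the ethyl member's barrier less the bromo member's, changes from -1.1 kcal/mol to -1.3 kcal/mol, by 0.2 kcal/mol.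

Among 71 counted pairs that 53 reactions of the class form, the median size of a barrier's move is 0.8 kcal/mol, that of a gap's move 0.2 kcal/mol; 0.5 kcal/mol or less holds for eight of ten gaps; counted over the 45 pairs whose gap is called at B3LYP-D3(BJ)/def2-SVP: the same order at B3LYP-D3(BJ)/def2-TZVP in 38, the other order in none, too close to call in 7; this pair is among those counted.

Turning to a further pair of the class, take the gap at B3LYP-D3(BJ)/def2-SVP as the estimate of the gap at B3LYP-D3(BJ)/def2-TZVP, usually to within 0.5 kcal/mol; a single barrier is another matter: its median move, 0.8 kcal/mol, is at least twice the gap's, 0.2 kcal/mol; none of these numbers says how accurate either level is.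

Here the gap moves by 0.2 kcal/mol and so lies within the 0.5 kcal/mol that eight of ten keep; the ethyl member has the lower barrier at B3LYP-D3(BJ)/def2-SVP and at B3LYP-D3(BJ)/def2-TZVP alike: the order holds.

How often such an estimate holds was counted on some computed cases of the class; for further cases it may hold less often.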